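`C[C:2](=[O:7])/[CH:6]=[CH:5]\[O:4][CH:8]=O>>C/[C:2]([O:7][CH:8]=O)=[CH:6]/[CH:5]=[O:4]`

`COc1ccccc1[C:8](=O)[O:4]/[CH:5]=[CH:6]\[C:2](C)=[O:7]>>COc1ccccc1[C:8](=O)[O:7]/[C:2](C)=[CH:6]\[CH:5]=[O:4]`

Each of the two reactions drawn here, read from left to right, is a 1,5-shift of an acyl group between the two oxygens of an enol ester of a 1,3-dicarbonyl compound.

The hydrogen member and the 2-methoxyphenyl member share one reacting frame. Each starts as a methyl ketone with an enol ester at the far end of its carbon chain. The ketone carbon C2 carries the methyl group and the carbonyl oxygen O7. C2 is joined to C6, C6 is double-bonded to C5, and C5 carries the enol oxygen O4. O4 in turn carries the acyl carbon C8, which keeps its own carbonyl oxygen from start to finish. In both members O7-C8 forms and O4-C8 breaks. Along the chain, C2-C6 rises to a double bond, C5-O4 rises to a double bond, O7-C2 drops to a single bond and C6-C5 drops to a single bond.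

The one group that differs is the substituent on C8. In the hydrogen member, C8 carries a plain hydrogen: the acyl group is a formyl group. In the 2-methoxyphenyl member, C8 carries a benzene ring, with a methoxy group on the ring carbon next to the point of attachment. The changed group is therefore bonded directly to a reacting atom, the carbon that swaps one oxygen partner for another.

Each product is an aldehyde, with C5 as the aldehyde carbon and O4 as its oxygen. C2 keeps the methyl group and now holds the enol ester through O7.

Which barrier is the lower is said only for gaps over 1.0 kcal/mol; either member's barrier starts from the reactant at its lowest located minimum; the kind of energy and the level stay the same throughout: electronic energy, at B3LYP-D3(BJ)/def2-SVP; the geometries come from the gas phase for both media.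

The barriers in the gas phase are 14.5 kcal/mol for the hydrogen member and 17.1 kcal/mol for the 2-methoxyphenyl member, a gap of 2.6 kcal/mol with the hydrogen member as the lower.

In a conductor-like polarizable continuum model of toluene the calculation gives 14.7 kcal/mol for the hydrogen member and 17.1 kcal/mol for the 2-methoxyphenyl member; the gap is 2.4 kcal/mol, and the lower barrier is the hydrogen member's.

From the gas phase to the conductor-like model of toluene the hydrogen member's barrier moves by +0.2 kcal/mol and the 2-methoxyphenyl member's by 0.0 kcal/mol; the gap between the two, counted as the 2-methoxyphenyl member's barrier less the hydrogen member's, changes from +2.6 kcal/mol to +2.4 kcal/mol, by 0.2 kcal/mol.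

Across 311 counted pairs of 235 reactions in this class, the same change of medium moves a barrier by 0.3 kcal/mol in the median and a pair's gap by 0.2 kcal/mol, sizes without sign; eight of ten gaps move by 0.5 kcal/mol or less; the order that is called in the gas phase, in 175 pairs, stands in the conductor-like model of toluene in 158, is turned round in none and is too close to call in 17; this pair is among those counted.

With a further pair of the class in view, what the gap is in the gas phase serves as the estimate in the conductor-like model of toluene, and 0.5 kcal/mol is what eight of ten keep within; a single barrier moves further, though by less than twice as much: 0.3 kcal/mol in the median against 0.2 kcal/mol; these numbers are on the change of medium alone, not on how true the continuum model is.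

Here the gap moves by 0.2 kcal/mol and so lies within the 0.5 kcal/mol that eight of ten keep; the hydrogen member has the lower barrier in the gas phase and in the conductor-like model of toluene alike: the order holds.

How often such an estimate holds was counted on some computed cases of the class; for further cases it may hold less often.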